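The bonds to be made in `C/[N+:6]([O-:8])=[CH:5]/C1CC1.N#CC[CH:1]=[CH2:9]>>C[N:6]1[O:8][CH2:9][C@H:1](CC#N)[C@@H:5]1C1CC1` are C5-C1 and O8-C9. As drawn, from left to right, this step is a 1,3-dipolar cycloaddition of a nitrone to an alkene. The nitrone partner holds its reacting atoms in a three-atom chain, C5, N6 and O8. N6 bears a formal positive charge and a methyl group; O8 bears a formal negative charge and is bonded to N6 alone; C5 is joined to N6 by a double bond and bears one hydrogen and a cyclopropyl group. The alkene partner is allyl cyanide, with a terminal double bond between C1 and C9. C9 is a methylene end with two hydrogens. C1 bears one hydrogen and a cyanomethyl group, in which one methylene carbon stands between C1 and the cyano group. The new bonds join the ends of the three-atom chain to the ends of the alkene: the substituted carbon C1 goes to the carbon end of the chain, and the unsubstituted carbon C9 goes to the oxygen end. C5-N6 drops to a single bond, and C1-C9 drops to a single bond. The nitrogen-oxygen bond is a single bond on both sides of the arrow, and the cyclopropyl ring and the cyano group are carried through as drawn. The product is an isoxazolidine, a saturated five-membered ring of N6, O8, C9, C1 and C5, with no formal charges. C1 and C5 are now neighbouring ring carbons and stereocentres, C1 bearing the cyanomethyl group and C5 the cyclopropyl group. Gas phase, electronic energies, barriers from the separated molecules; the geometries come from B3LYP-D3(BJ)/def2-SVP. The path computed for this step runs through the exo saddle point. This step's barrier is 15.3 kcal/mol at M06-2X/def2-TZVP and 14.4 kcal/mol at ωB97M-V/def2-TZVP: it moves by -0.9 kcal/mol. In its class, 299 steps computed alike, the same change comes to -0.7 kcal/mol in the median and to between -1.3 kcal/mol and -0.2 kcal/mol in eight of ten: this step lies inside that span. Add the class's median to a barrier at M06-2X/def2-TZVP: in eight of ten or more of these steps the sum lay within 0.6 kcal/mol of the barrier at ωB97M-V/def2-TZVP; on a next step of the class allow for as much. Held against this step: the sum, 14.6 kcal/mol, lies 0.2 kcal/mol from the barrier at ωB97M-V/def2-TZVP, 14.4 kcal/mol: inside the allowance.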